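Here is what the forecaster saw: `C=[C:3](/[N:6]=[N:5]/C)[C:1](C)=O>>C=[C:3]=[N:6][N:5](C)[C:1](C)=O`. The forecaster thought of a shift of the acetyl group from one end of a short chain to the other. I follow that thought with the labels in hand. C1 is the carbonyl carbon of the acetyl group, and on the left it is bonded to C3. C3 also carries the methylene end and N6. N6 and N5 are the azo pair, and N5 bears a methyl group. On the right C1 is bonded to N5. So C1-N5 forms and C1-C3 breaks. C3-N6 rises to a double bond. N6-N5 drops to a single bond. On the right C3 has two double bonds, one to the methylene carbon and one to N6. I commit to that reading of the drawing.

The forecaster pictured C1 spanning C3 and N5 in a ring of four atoms. Such a ring should be costly to reach. A shift of a saturated carbon would be very costly. The forecaster reasoned that an acyl carbon could ease the way, with its carbonyl system taking up and giving back electron density. The forecaster argued that the step should be uphill, because a ketenimine should be less stable than the conjugated vinyl azo ketone. The forecaster concluded that an uphill step should have a late transition state. The four-membered array, the lost conjugation of the acetyl group with the vinyl group and the uphill energy should all add to the barrier. The forecaster judged that the barrier should lie above a simple addition and below a fully forbidden shift. The forecaster expected C1-C3 to be clearly stretched and C1-N5 to be slightly shorter than C1-C3.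

Now I turn to the calculation. It finds a single imaginary frequency of 521i cm-1. Of the stretching of the two forming and breaking bonds in the imaginary mode, C1-C3 makes up 82%. Along the path the bonds change in one stage.

Now the energy. Energies are given in electronic energy at ωB97M-V/def2-TZVP//B3LYP-D3(BJ)/def2-SVP in the gas phase, unless something else is named, and a barrier is counted from the minimum at the reactant end of the path. First comes a reaction energy in electronic energy between the minima at the two ends of the path at ωB97M-V/def2-TZVP//B3LYP-D3(BJ)/def2-SVP in the gas phase that comes to 0.6 kcal/mol. Then the climb. Keeping the structures of the saddle point and of the minima on both sides as B3LYP-D3(BJ)/def2-SVP gave them, the barrier in electronic energy above the minimum at the reactant end of the path in the gas phase is 46.2 kcal/mol at B3LYP-D3(BJ)/def2-SVP, 50.2 kcal/mol at M06-2X/def2-TZVP and 50.0 kcal/mol at ωB97M-V/def2-TZVP. The blind forecast of 33.0 kcal/mol for the barrier in electronic energy above the minimum at the reactant end of the path at ωB97M-V/def2-TZVP//B3LYP-D3(BJ)/def2-SVP in the gas phase lies 17.0 kcal/mol under the calculated value.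

I take the bond that breaks. The path opens with a C1-C3 distance of 1.52 Å at the reactant end of the path. The optimised structure has a C1-C3 distance of 1.93 Å at the transition state. The forecast of 2.05 Å for C1-C3 is 0.12 Å longer than the calculated value and counts as a hit.

Now the new bond. The computed path holds a C1-N5 distance of 1.40 Å at the product end of the path. Its saddle point has a C1-N5 distance of 1.57 Å at the transition state. On this distance, the forecast of 1.95 Å for C1-N5 is 0.38 Å longer than the calculated value.

I move from distances to electrons. Charges are IAO charges and bond orders are Wiberg bond orders in the IAO basis, at B3LYP-D3(BJ)/def2-SVP. The acetyl carbon has a charge of 0.37 e on C1 at the reactant end of the path, then a charge of 0.36 e on C1 at the transition state. Its old partner has a charge of 0.04 e on C3 at the reactant end of the path, then a charge of -0.04 e on C3 at the transition state. The nitrogen that receives the acetyl group has a charge of -0.14 e on N5 at the reactant end of the path, then a charge of 0.04 e on N5 at the transition state.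

The ring bonds come last. Two of them carry C1-N5 with a bond order of 0.75 and C1-C3 with a bond order of 0.48. The other two carry C3-N6 with a bond order of 1.33 and N6-N5 with a bond order of 1.51. C1-N5 stands at 67% of its change in bond order, and C1-C3 stands at 51% of its change in bond order. The two forming and breaking bonds have made 59% of their change in bond order on average. Turning to the position on the path, the blind forecast that the transition state would be late does not hold: this is a central transition state.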